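The forecaster saw the drawn structures, the list of bonds that change, the level and the medium; it saw no number of the calculation. The reactant `C[C:5]1=N[C:7](C)=[C:3](O)C[NH:9]1` is a single six-membered ring. In it N9 is bonded to C5, C5 carries a methyl group and a double bond to the unlabelled ring nitrogen, that nitrogen is bonded to C7, and C7 carries a methyl group and is doubly bonded to C3, which bears the hydroxyl group. A methylene group joins C3 to N9. The product `C[C:5]1=N[C:7]1(C)[C:3]1(O)C[NH:9]1` holds two three-membered rings joined by the C3-C7 bond. Between the two pictures N9-C5 breaks, C5-C7 forms and N9-C3 forms, and the four reacting atoms make up a ring of four at the saddle point.

The forecaster reasoned that three bonds change in one motion while two three-membered rings close. It reasoned that the conjugation of the amidine unit would be destroyed and that nothing in the product would make up for it. The forecaster judged that the hydroxyl and methyl groups would do little for the barrier. From this it expected a product standing well above the reactant and a very large barrier. The forecaster inferred that the transition state should therefore look like the product. It expected C5-C7 to stand only somewhat beyond a single bond there. The forecaster pictured N9-C5 as stretched beyond bonding, and it thought that the two atoms would not yet be wholly apart.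

The geometry comes next. The saddle point of the calculation shows lengths of 1.51 Å for C5-C7 and 2.12 Å for N9-C3 and 2.23 Å for N9-C5 at the transition state. For what follows, by bond order is meant the Wiberg bond order in the IAO basis, by charge the IAO charge, at B3LYP-D3(BJ)/def2-SVP on the data set's geometries. The calculation gives a bond order of 0.81 for C5-C7 at the transition state and a bond order of 0.26 for N9-C5. The second new bond has a bond order of 0.23 for N9-C3, and the former double bond has a bond order of 1.19 for C3-C7. On how far each has come: C5-C7 has made 84% of its change in bond order, and N9-C5 has made 79% of its change in bond order. For the aziridine closure, N9-C3 has made 22% of its change in bond order. Over the set, the three forming and breaking bonds have made 62% of their change in bond order on average, and the calculation gives a synchronicity of 0.68 at the transition state.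

The question of height remains. Here energies are given in electronic energy at B3LYP-D3/TZVP in the gas phase, unless something else is named, and a barrier is counted from the reactant as the data set optimised it on its own. The energies are the RGD1 data set's own, at B3LYP-D3/TZVP; the set assigned the saddle point to this reaction with a trained classifier and reports no path followed from it at a DFT level; bond orders and charges are ours, at B3LYP-D3(BJ)/def2-SVP on the data set's geometries. The calculation gives a barrier of 97.6 kcal/mol in electronic energy at B3LYP-D3/TZVP in the gas phase (above the reactant as the data set optimised it on its own). Between the two sides it gives a reaction energy of 51.9 kcal/mol in electronic energy at B3LYP-D3/TZVP in the gas phase (between the molecules of the two sides, each as the data set optimised it on its own). For the back reaction it gives a reverse barrier of 45.7 kcal/mol in electronic energy at B3LYP-D3/TZVP in the gas phase (above the product as the data set optimised it on its own).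

The verdicts are taken item by item. On the height: the blind forecast of 75.0 kcal/mol for the barrier in electronic energy at B3LYP-D3/TZVP in the gas phase (above the reactant as the data set optimised it on its own) came out 22.6 kcal/mol too low. On the position of the saddle point: the blind forecast that the transition state would be late holds: the saddle point is late. On the azirine closure: the blind forecast of 1.95 Å for C5-C7 at the transition state came out 0.44 Å too long. On the bond that breaks: the forecast of 2.00 Å for N9-C5 came out 0.23 Å too short.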